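The question: which bonds change in the step `CC[CH:4]([N:1]=[CH2:2])[CH:8]=O>>CC/[CH:4]=[N:1]/[CH2:2][CH:8]=O`, and what does its barrier come to? In the reactant `[CH2:2]=[N:1][CH:4]([CH:8]=O)CC`, the saturated carbon C4 carries one hydrogen, an ethyl group, the formyl carbon C8 and the nitrogen N1, and N1 is double-bonded to C2, a methylene end. The steps of one class all share one pattern of changing bonds between the same elements; in this step a carbon-carbon bond forms, a carbon-carbon bond breaks, a carbon-nitrogen single bond becomes a double bond and a carbon-nitrogen double bond becomes a single bond; the members are steps that start from one molecule, taken from two public data sets and computed anew. In the steps of one class the same bonds change and the same ones share an atom; the members have at most 10 non-hydrogen atoms.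

C8 is the carbon that exchanges its partner. The new bond C2-C8 forms at the methylene end, and C8-C4 breaks at the carbon that bears the ethyl group. C2 and C4 are both bonded to N1, so the formyl group sits on one neighbour of the nitrogen in the reactant and on the other neighbour in the product. C4-N1 rises to a double bond, and C2-N1 drops to a single bond. At the saddle point, the reacting atoms C2, N1, C4 and C8 form a ring of four atoms. The product `CC/[CH:4]=[N:1]/[CH2:2][CH:8]=O` is new in two places: C4 now bears the ethyl group, one hydrogen and the double bond to N1, with the ethyl group and C2 drawn trans across that double bond, and C2, with its two hydrogens, now bears the formyl group and a single bond to N1.

In this class one molecule passes through the saddle point; its barriers here are measured from the minimum at the reactant end of the path, at B3LYP-D3(BJ)/def2-SVP, on that level's own geometries and harmonic frequencies, the gas ideal at 1 atm, 298.15 K. A Gibbs free energy of activation adds to the electronic barrier the changes in zero-point energy, thermal enthalpy and, times minus the temperature, entropy. The electronic barrier of this step, 67.1 kcal/mol, becomes 65.6 kcal/mol in free energy: the correction amounts to -1.5 kcal/mol. In the 139 steps counted for this class the median correction is -2.2 kcal/mol, four in five from -4.0 kcal/mol to -0.6 kcal/mol; this step's correction lies inside that range. On a further step of the class take 2.2 kcal/mol off the electronic barrier and keep a margin of 1.8 kcal/mol: that held in at least four of five counted steps. For this step the median correction gives 64.9 kcal/mol, the computed barrier 65.6 kcal/mol: a gap of 0.7 kcal/mol, inside the margin.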